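`COc1ccc([S@:3](=[O:1])[S:5][CH3:6])cc1`

I start with what is drawn. S3 carries the oxygen O1, an aryl ring with a methoxy group para to it, and the sulfur S5. S5 carries C6, a methyl carbon, and H6 sits on that carbon.

Here is the step: `COc1ccc([S@:3](=[O:1])[S:5][CH3:6])cc1>>COc1ccc([S:3][OH:1])cc1.[S:5]=[CH2:6]`.

I read the changes off it. H6-O1 forms. H6-C6 breaks. S5-S3 breaks. C6-S5 rises to a double bond, and S3-O1 drops to a single bond.

As drawn, from left to right, this step is a syn elimination of a thiosulfinate over five centres, giving a thiocarbonyl compound and a sulfenic acid.

What would the structures alone suggest? The forecaster reasoned that the unactivated methyl carbon would keep the barrier up. It thought that the sulfur-sulfur bond would be weak and easy to cleave. It expected O1 to act as a reasonably good internal base. The forecaster argued that the methoxy-bearing ring would help slightly.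

Then the far end of the step. The forecaster reasoned that the new oxygen-hydrogen bond would be strong. It thought that the new carbon-sulfur pi bond would be weak. It expected the thiocarbonyl product to be high in energy and the sulfenic acid to be only moderately stable. The step should be clearly uphill.

Now I need numbers. I fix the convention: unless something else is named, an energy here is an electronic energy at ωB97M-V/def2-TZVP on geometries from B3LYP-D3(BJ)/def2-SVP in the gas phase, and a barrier is counted from the reactant at its lowest located minimum.

The calculation gives a barrier in electronic energy above the reactant at its lowest located minimum at ωB97M-V/def2-TZVP//B3LYP-D3(BJ)/def2-SVP in the gas phase that comes to 30.4 kcal/mol.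

The blind forecast of 32.0 kcal/mol for the barrier in electronic energy above the reactant at its lowest located minimum at ωB97M-V/def2-TZVP//B3LYP-D3(BJ)/def2-SVP in the gas phase lies 1.6 kcal/mol over the calculated value and counts as a hit.

I go on to the next kind of energy. With zero-point energy I write down a barrier in electronic energy with zero-point energy above the reactant at its lowest located minimum at ωB97M-V/def2-TZVP//B3LYP-D3(BJ)/def2-SVP in the gas phase that comes to 26.9 kcal/mol. Enthalpy is my next stop, and there I find a barrier in enthalpy above the reactant at its lowest located minimum at ωB97M-V/def2-TZVP//B3LYP-D3(BJ)/def2-SVP in the gas phase that comes to 26.5 kcal/mol. Free energy comes next, with a barrier in free energy (harmonic, 1 atm) above the reactant at its lowest located minimum at ωB97M-V/def2-TZVP//B3LYP-D3(BJ)/def2-SVP in the gas phase that comes to 27.0 kcal/mol. Treating the low modes gives me a barrier in free energy (low modes after Grimme, 1 atm) above the reactant at its lowest located minimum at ωB97M-V/def2-TZVP//B3LYP-D3(BJ)/def2-SVP in the gas phase that comes to 27.2 kcal/mol.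

The standard state of a dissolved species is the reference concentration at which its free energy is quoted. I switch to that reference and note a barrier in free energy (harmonic, 1 M) above the reactant at its lowest located minimum at ωB97M-V/def2-TZVP//B3LYP-D3(BJ)/def2-SVP in the gas phase that comes to 27.0 kcal/mol. With the low modes treated, I note a barrier in free energy (low modes after Grimme, 1 M) above the reactant at its lowest located minimum at ωB97M-V/def2-TZVP//B3LYP-D3(BJ)/def2-SVP in the gas phase that comes to 27.2 kcal/mol.

Now I keep the geometries and change the method. On the geometries optimised at B3LYP-D3(BJ)/def2-SVP, the saddle point's and those of the minima on both sides, the barrier in electronic energy above the reactant at its lowest located minimum in the gas phase comes to 18.6 kcal/mol at B3LYP-D3(BJ)/def2-SVP, 26.8 kcal/mol at B3LYP-D3(BJ)/def2-TZVP, 28.1 kcal/mol at M06-2X/def2-TZVP, 22.0 kcal/mol at ωB97X-D/def2-SVP and 30.4 kcal/mol at ωB97M-V/def2-TZVP.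

I take the shifts one at a time. In electronic energy in the gas phase, the change from B3LYP-D3(BJ)/def2-SVP to B3LYP-D3(BJ)/def2-TZVP//B3LYP-D3(BJ)/def2-SVP raises the barrier, counted from the reactant at its lowest located minimum, by 8.2 kcal/mol. Next, in electronic energy in the gas phase, the change from B3LYP-D3(BJ)/def2-SVP to M06-2X/def2-TZVP//B3LYP-D3(BJ)/def2-SVP raises the barrier, counted from the reactant at its lowest located minimum, by 9.5 kcal/mol. Then, in electronic energy in the gas phase, the change from B3LYP-D3(BJ)/def2-SVP to ωB97X-D/def2-SVP//B3LYP-D3(BJ)/def2-SVP raises the barrier, counted from the reactant at its lowest located minimum, by 3.4 kcal/mol.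

Last, I ask where the step leads. I start from a 14.3 kcal/mol reaction energy in electronic energy between the minima at the two ends of the path at B3LYP-D3(BJ)/def2-SVP in the gas phase. The path ends on a 24.5 kcal/mol reaction energy in electronic energy between the minima at the two ends of the path at ωB97M-V/def2-TZVP//B3LYP-D3(BJ)/def2-SVP in the gas phase. The separate molecules show a 27.8 kcal/mol reaction energy in electronic energy between the separate, relaxed molecules of the two sides at ωB97M-V/def2-TZVP//B3LYP-D3(BJ)/def2-SVP in the gas phase.

The blind forecast of 17.0 kcal/mol for the reaction energy in electronic energy between the separate, relaxed molecules of the two sides at ωB97M-V/def2-TZVP//B3LYP-D3(BJ)/def2-SVP in the gas phase lies 10.8 kcal/mol under the calculated value.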